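Start from the drawing: `c1ccc([C:2]#[N+:4][CH2-:8])cc1.C1COC([C:9]#[CH:1])O1>>c1ccc([C:2]2=[N:4][CH2:8][C:9](C3OCCO3)=[CH:1]2)cc1`. A phenyl ring sits on C2, N4 stands between C2 and the methylene end C8, the dioxolane ring sits on C9, and C1 carries one hydrogen. Two bonds form, C2-C1 and C8-C9. The product holds a five-membered ring with one nitrogen in it. The triple bond of the alkyne stands as a ring double bond in the product, and C2 and N4 share a double bond there.

The step drawn here, read from left to right, is a 1,3-dipolar cycloaddition of a nitrile ylide to an alkyne.

Now the reasoning from the structures alone. The forecaster judged the acetal group on C9 to be only mildly electron-withdrawing. It reasoned that this would make the alkyne a modest partner for the ylide. The forecaster thought the ylide high enough in energy to keep the orbital gap small. It expected some cost from bending the alkyne and from pinching the ylide termini together. The forecaster inferred its barrier from these points. The forecaster reasoned that two new carbon-carbon sigma bonds should replace a high-energy dipole and a triple bond. It concluded that the step should be exothermic.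

Convention for everything below: barriers are counted from the complex of the two partners; unless something else is named they are given in electronic energy, in the gas phase, at ωB97M-V/def2-TZVP//B3LYP-D3(BJ)/def2-SVP. The calculation lands on a 12.1 kcal/mol barrier in electronic energy above the complex of the two partners at ωB97M-V/def2-TZVP//B3LYP-D3(BJ)/def2-SVP in the gas phase. The blind forecast of 9.0 kcal/mol for the barrier in electronic energy above the complex of the two partners at ωB97M-V/def2-TZVP//B3LYP-D3(BJ)/def2-SVP in the gas phase was 3.1 kcal/mol too low.

Same saddle point, other kinds of energy. Next on the ladder is an 11.9 kcal/mol barrier in electronic energy with zero-point energy above the complex of the two partners at ωB97M-V/def2-TZVP//B3LYP-D3(BJ)/def2-SVP in the gas phase. The following rung is an 11.2 kcal/mol barrier in enthalpy above the complex of the two partners at ωB97M-V/def2-TZVP//B3LYP-D3(BJ)/def2-SVP in the gas phase. The activation quantity that enters a rate expression is the gap between the saddle point and the minimum it is counted from, with the thermal and entropy terms included. Here that kind of energy comes in as a 12.2 kcal/mol barrier in free energy (harmonic, 1 atm) above the complex of the two partners at ωB97M-V/def2-TZVP//B3LYP-D3(BJ)/def2-SVP in the gas phase. Swapping in the low-mode treatment gives a 12.3 kcal/mol barrier in free energy (low modes after Grimme, 1 atm) above the complex of the two partners at ωB97M-V/def2-TZVP//B3LYP-D3(BJ)/def2-SVP in the gas phase. Then the standard state: the harmonic route offers a 12.2 kcal/mol barrier in free energy (harmonic, 1 M) above the complex of the two partners at ωB97M-V/def2-TZVP//B3LYP-D3(BJ)/def2-SVP in the gas phase, and the low-mode route offers a 12.3 kcal/mol barrier in free energy (low modes after Grimme, 1 M) above the complex of the two partners at ωB97M-V/def2-TZVP//B3LYP-D3(BJ)/def2-SVP in the gas phase.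

Now the geometries stay put and the level changes. The barrier in electronic energy above the complex of the two partners in the gas phase, always with the saddle point and the minima on both sides as optimised at B3LYP-D3(BJ)/def2-SVP, comes to 10.9 kcal/mol at B3LYP-D3(BJ)/def2-SVP, 10.3 kcal/mol at B3LYP-D3(BJ)/6-31G(d), 13.4 kcal/mol at ωB97X-D/def2-TZVP and 12.1 kcal/mol at ωB97M-V/def2-TZVP. Checked against the geometry's own level, going from B3LYP-D3(BJ)/def2-SVP to B3LYP-D3(BJ)/6-31G(d)//B3LYP-D3(BJ)/def2-SVP, in electronic energy in the gas phase, moves the barrier, counted from the complex of the two partners, by 0.6 kcal/mol, which counts as about the same. Likewise, going from B3LYP-D3(BJ)/def2-SVP to ωB97X-D/def2-TZVP//B3LYP-D3(BJ)/def2-SVP, in electronic energy in the gas phase, raises the barrier, counted from the complex of the two partners, by 2.5 kcal/mol.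

Solvent comes last. With acetonitrile, going from the gas phase to a conductor-like polarizable continuum model of acetonitrile at B3LYP-D3(BJ)/def2-SVP, in electronic energy, moves the barrier, counted from the complex of the two partners, by 0.1 kcal/mol, which counts as about the same, and going from the gas phase to the SMD (solvation model based on density) continuum model of acetonitrile at B3LYP-D3(BJ)/def2-SVP, in electronic energy, moves the barrier, counted from the complex of the two partners, by 0.2 kcal/mol, which counts as about the same. With toluene, going from the gas phase to a conductor-like polarizable continuum model of toluene at B3LYP-D3(BJ)/def2-SVP, in electronic energy, moves the barrier, counted from the complex of the two partners, by 0.1 kcal/mol, which counts as about the same, and going from the gas phase to the SMD (solvation model based on density) continuum model of toluene at B3LYP-D3(BJ)/def2-SVP, in electronic energy, moves the barrier, counted from the complex of the two partners, by 0.2 kcal/mol, which counts as about the same.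

Last question: where does the step lead? The path ends with a reaction energy in electronic energy between the minima at the two ends of the path at B3LYP-D3(BJ)/def2-SVP in the gas phase that comes to -89.1 kcal/mol. The step also shows a reaction energy in electronic energy between the minima at the two ends of the path at ωB97M-V/def2-TZVP//B3LYP-D3(BJ)/def2-SVP in the gas phase that comes to -93.5 kcal/mol. The blind forecast of -66.0 kcal/mol for the reaction energy in electronic energy between the minima at the two ends of the path at ωB97M-V/def2-TZVP//B3LYP-D3(BJ)/def2-SVP in the gas phase was 27.5 kcal/mol too high.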